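`OC[c:5]1[n:4][n:8][cH:10][n:3][n:1]1.CO[C:6]#[CH:11]`

A hydroxymethyl group sits on C5 of the tetrazine `OC[c:5]1[n:4][n:8][cH:10][n:3][n:1]1`, and a methoxy group sits on C6 of the alkyne `CO[C:6]#[CH:11]`. The reaction as drawn is `OC[c:5]1[n:4][n:8][cH:10][n:3][n:1]1.CO[C:6]#[CH:11]>>CO[C:6]1=[CH:11][C@:5]2(CO)[N:4]=[N:8][C@H:10]1[N:3]=[N:1]2`. The step drawn here, read from left to right, is a Diels-Alder reaction of an azine with an alkyne. Opposite C5 in the tetrazine stands C10, which carries a hydrogen, and C11, the far end of the alkyne, carries a hydrogen too. Two bonds form. C5-C11 forms between the ring carbon with the hydroxymethyl group and the alkyne end with the hydrogen. C10-C6 forms between the ring carbon with the hydrogen and the alkyne end with the methoxy group. The triple bond C11-C6 drops to a double bond. In the old ring, C5-N1, C5-N4, N3-C10 and N8-C10 each drop to a single bond, and N1-N3 and N4-N8 each rise to a double bond. The product `CO[C:6]1=[CH:11][C@:5]2(CO)[N:4]=[N:8][C@H:10]1[N:3]=[N:1]2` is a bicycle with C5 and C10 as its bridgeheads, joined by three bridges of two atoms each: C11 and C6, N4 and N8, N1 and N3. Barriers are heights above the separated molecules; nothing was optimised in a solvent model: the gas-phase geometries are kept, and the energy in such a model is computed on them as they are; barriers are told in electronic energy, at B3LYP-D3(BJ)/def2-SVP. This step has a barrier of 11.4 kcal/mol in a conductor-like polarizable continuum model of acetonitrile and one of 13.2 kcal/mol in the SMD (solvation model based on density) continuum model of acetonitrile: a change of +1.8 kcal/mol. Looking at all 57 counted steps of this class, the median shift of the barrier is +2.0 kcal/mol; eight of ten lie between +1.4 kcal/mol and +2.5 kcal/mol; this step belongs to those counted and lies within that span. When a further step of the class is taken up, to get the barrier in the SMD model of acetonitrile, add 2.0 kcal/mol to the one in the conductor-like model of acetonitrile, the margin being 0.6 kcal/mol, the farthest that the span runs from its median; what the margin covers is the shift's spread among the counted steps, not a model's error. For the step at hand, 11.4 kcal/mol plus 2.0 kcal/mol gives 13.4 kcal/mol; computed in the SMD model of acetonitrile, the barrier is 13.2 kcal/mol, and that leaves 0.2 kcal/mol, inside the margin; with nothing added the gap would be 1.8 kcal/mol.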